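On seeing `c1c(ccc(C2=Nc3c(S[C@H](C2)c2[c:9](O)[cH:3][cH:1]cc2)cccc3)c1)O.[CH3:7]>>c1cc(C2C[C@@H](Sc3c(cccc3)N=2)C2[C:9]([C@@H:3]([CH3:7])[CH:1]=CC=2)O)ccc1O`, the forecaster thought that the methyl radical would attack C3 and make a new sigma bond. The step is an attack of a small carbon radical at a ring carbon of a six-membered aromatic ring. As drawn, C7 is the methyl carbon, and C3-C7 is the one bond that forms. C3 bears a hydrogen in the substrate, and in the product it carries that hydrogen and C7.

The forecaster reasoned that the result would be a cyclohexadienyl radical with its unpaired electron spread over the ring. The methyl radical should be small and reactive, so the transition state should be early. For the electronic barrier, the forecaster reasoned from methyl addition to benzene. The hydroxyl group on C9 should help a little, since spin would build up on the carbon bearing it and oxygen lone-pair donation should stabilise that radical. The forecaster mistook the ring's other substituted carbon, which is meta to C3 and takes little spin, for a second spin-bearing ortho position, and thought that its substituent should give a small further benefit. So the forecaster expected the electronic barrier to fall slightly below the benzene value. The forecaster argued that the free energy barrier would be dominated by the entropy cost of combining two separate species at the standard state. The forecaster reasoned that zero-point changes and the low modes of the transition state would offset part of that cost, but was mistaken about the zero-point changes, which raise the barrier in such an addition. The forecaster inferred a long forming C3-C7 bond from that early transition state.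

Now for the energies: barriers start from the separate molecules, in gas-phase free energy (298 K and 1 atm, low modes treated after Grimme). Both energies and geometries were taken from the neural network potential OrbMol v2.

How high is the climb to the transition state? The calculation finds a 19.7 kcal/mol barrier. The blind guess of 17.0 kcal/mol for the barrier came out 2.7 kcal/mol too low. For the whole step, there is a reaction energy of -3.2 kcal/mol, between the separated, relaxed molecules of the two sides. The path started from a single starting conformer.

Now the geometry. The ring of the drawn product has two double bonds, with C3-C9 and C1-C3 as single bonds. The ring bonds show a C3-C9 separation of 1.39 Å at the reactant end of the path and a C1-C3 distance of 1.39 Å at the reactant end of the path. Then come a C3-C9 distance of 1.41 Å in the transition structure and a C1-C3 distance of 1.41 Å in the transition state. Next stand a C3-C9 distance of 1.50 Å at the path's end and a C1-C3 distance of 1.50 Å at the end of the path.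

Then the new bond. The computed structure shows a C3-C7 distance of 1.55 Å at the path's product end. The calculation also has C3-C7 of length 2.18 Å at the saddle point. The guess of 2.29 Å for C3-C7 ended up 0.11 Å too long. The potential was built to copy ωB97M-V with def2-TZVPD. A correction fitted to DFT on related steps raised the energy of the separated reactants by four tenths of a kcal/mol.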